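What the forecaster could see was the drawn structures of one step, the list of bonds that change, and what it was asked to estimate; no computed number was open to it. The step as drawn is `c1cc(cc2cc([C@@H]3C4C(CC(CC=4N(C(=C3C#N)N)Nc3ccc(C)cc3)(C)C)=O)[c:1]([Cl:9])nc12)OC.[c:8]1(ccc(F)cc1)[O-:2]>>[C@@H]1(C(C#N)=C(N)N(C2=C1C(=O)CC(C)(C)C2)Nc1ccc(cc1)C)c1cc2cc(OC)ccc2n[c:1]1[O:2][c:8]1ccc(cc1)F.[Cl-:9]`. The step is an attack by an anionic nucleophile on a halogen-bearing aromatic carbon. C1-O2 forms and C1-Cl9 breaks. C1 is a ring carbon bonded to the ring nitrogen and bearing Cl9, and O2 is the anionic oxygen of the 4-fluorophenoxide. The next ring position carries a six-membered ring with a cyano group and an amino group.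

From these structures one would expect the ring nitrogen to take up negative charge as the oxygen adds, which should activate C1. The forecaster judged the anion to be a reasonably strong nucleophile. It expected the oxygen to be bound at first by weak contacts to the amino group and the neighbouring nitrogen-hydrogen group. The forecaster reasoned that part of that attraction must be given up when the oxygen moves over to C1. The neighbouring ring was also expected to obstruct the approach. Some of those contacts might persist to the departing chloride and offset part of the penalty. Overall, the barrier was expected to exceed that of a bare anion pair. The forecaster pictured a transition state near the addition adduct. It expected the carbon-oxygen bond to be largely formed but long. It reasoned that the carbon-chlorine bond should be stretched only moderately because the ring should absorb much of the charge before chloride departs.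

Energies and geometries were computed with OrbMol v2, a neural network potential. The measure is gas-phase electronic energy, from the complex of both partners.

The step has a barrier that comes to 15.8 kcal/mol. The blind guess of 20.0 kcal/mol for the barrier came out 4.2 kcal/mol too high. On the energy balance of the step, the computation yields a -42.8 kcal/mol reaction energy from one end of the path to the other, the products lying together as one complex. A single arrangement and conformer of the partners was followed, and a lower one may exist.

The geometry of the saddle point comes next. GFN2-xTB supplied both the charges and the Wiberg bond orders. The optimised structure has C1-O2 with a bond order of 0.48 at the saddle and C1-Cl9 with a bond order of 0.81, along with C8-O2 with a bond order of 1.22.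

For the bond to the oxygen, the geometries show C1-O2 measuring 1.38 Å at the end of the path, against a C1-O2 distance of 1.80 Å in the transition state. The forecast of 1.90 Å for C1-O2 was 0.10 Å too long. The bond to chlorine shows a C1-Cl9 separation of 1.74 Å in the path's first minimum and a C1-Cl9 distance of 1.85 Å at the transition state. The guess of 2.10 Å for C1-Cl9 turned out 0.25 Å too long. The potential was trained to match ωB97M-V with def2-TZVPD. To agree with DFT on steps of this kind, the energy of the saddle point was lowered by three tenths of a kcal/mol.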